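The ring of reacting atoms at the saddle point of `C/[N+:9]([O-:7])=[CH:3]/c1cccc(C#N)c1.FC[C:6]#[CH:2]>>C[N:9]1[O:7][C:6](CF)=[CH:2][C@H:3]1c1cccc(C#N)c1` has five members: C3, N9, O7, C6 and C2. As drawn, from left to right, this step is a 1,3-dipolar cycloaddition of a nitrone to an alkyne. On the left, N9 carries a formal positive charge, a methyl group and O7, which bears the formal negative charge, and N9 is double-bonded to C3. C3 holds one hydrogen and a benzene ring with a cyano group. In the alkyne, C6 carries the fluoromethyl group and C2 a hydrogen, and a triple bond joins the two. Read across the arrow, two bonds form: C3-C2 and O7-C6. C3-N9 drops to a single bond. C2-C6, a triple bond on the left, is a double bond on the right. The product bears neither formal charge, and its C3 is a stereocentre.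

The saddle point and the minima on both sides were optimised at B3LYP-D3(BJ)/def2-SVP, in the gas phase; every other level named below is a single point on those geometries. How high is the barrier to forming these two bonds, how far does that number differ from level to level, and what energy separates the two sides at each level? The setting, unless another is named: electronic energy, B3LYP-D3(BJ)/def2-SVP, the gas phase, with a barrier measured from the separated molecules.

For the last level of the series, in electronic energy in the gas phase, the change from B3LYP-D3(BJ)/def2-SVP to PBE0-D3(BJ)/def2-TZVP//B3LYP-D3(BJ)/def2-SVP raises the barrier, counted from the separated molecules, by 2.6 kcal/mol. The barriers themselves come next, level by level: the geometry's own level, then a second basis set, then a second functional on that basis set, and finally a third functional with a third basis set. Across these levels, the barrier in electronic energy above the separated molecules in the gas phase, always with the saddle point and the minima on both sides as optimised at B3LYP-D3(BJ)/def2-SVP, comes to 8.5 kcal/mol at B3LYP-D3(BJ)/def2-SVP, 7.5 kcal/mol at B3LYP-D3(BJ)/6-31G(d), 9.5 kcal/mol at M06-2X/6-31G(d) and 11.1 kcal/mol at PBE0-D3(BJ)/def2-TZVP.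

Now the reaction energies, in the same order of levels. For the geometry's own level the calculation gives a reaction energy of -46.2 kcal/mol at B3LYP-D3(BJ)/def2-SVP in the gas phase, in electronic energy, between the separate, relaxed molecules of the two sides. The single point with the second basis set comes to a reaction energy of -47.8 kcal/mol at B3LYP-D3(BJ)/6-31G(d)//B3LYP-D3(BJ)/def2-SVP in the gas phase, in electronic energy, between the separate, relaxed molecules of the two sides. The second functional on that basis set yields a reaction energy of -53.3 kcal/mol at M06-2X/6-31G(d)//B3LYP-D3(BJ)/def2-SVP in the gas phase, in electronic energy, between the separate, relaxed molecules of the two sides. The final single point, with the third functional and the third basis set, arrives at a reaction energy of -48.2 kcal/mol at PBE0-D3(BJ)/def2-TZVP//B3LYP-D3(BJ)/def2-SVP in the gas phase, in electronic energy, between the separate, relaxed molecules of the two sides.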